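`FC(F)(F)OC[C:6]#[CH:1].Cl[B:8](Cl)[Cl:4]>>FC(F)(F)OC/[C:6](=[CH:1]/[Cl:4])[B:8](Cl)Cl`

`c1ccc(CC[C:6]#[CH:1])cc1.Cl[B:8](Cl)[Cl:4]>>Cl[B:8](Cl)/[C:6](CCc1ccccc1)=[CH:1]\[Cl:4]`

As drawn, from left to right, either reaction is a haloboration of an alkyne, boron and the halogen adding to one side over four centres.

Common to both reactions is the reagent, boron trichloride, in which B8 carries three chlorine atoms, Cl4 among them. Common too is the reacting end of the partner: a terminal alkyne, with C1 bearing the hydrogen, C6 bearing the chain, and a triple bond between them. Two bonds form, C6-B8 and C1-Cl4, and one breaks, B8-Cl4. The C6-C1 triple bond stands as a double bond in the products. In the trifluoromethoxy member, C6 is bonded to a methylene carbon, and that carbon bears the trifluoromethoxy group through its oxygen. In the benzyl member, C6 is likewise bonded to a methylene carbon, and that carbon bears the benzyl group, a second methylene carbon with a phenyl ring on it. This group is the one change from member to member; it sits further off, separated from the reacting atom C6 by the methylene carbon. Each product is a chloroalkene: C1 bears Cl4 and the hydrogen, while C6 bears the unchanged chain and B8 with its two remaining chlorines, B8 and Cl4 lying on one side of the double bond.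

Which barrier is the lower is said only for gaps over 1.0 kcal/mol; both members' barriers are counted from the separated molecules; the geometries come from B3LYP-D3(BJ)/def2-SVP for both kinds of energy, the harmonic frequencies from the same level; the numbers compared are barriers at B3LYP-D3(BJ)/def2-SVP in the gas phase; the free energies are for 298.15 K, each molecule taken as an ideal gas at 1 atm; the free energy, unlike the electronic energy, counts that two separate molecules give up free motion to reach one saddle point.

In electronic energy the calculation gives 12.5 kcal/mol for the trifluoromethoxy member and 10.2 kcal/mol for the benzyl member; between the two lies a gap of 2.3 kcal/mol, the benzyl member being the lower.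

In free energy, the trifluoromethoxy member has a barrier of 24.7 kcal/mol and the benzyl member one of 23.0 kcal/mol; the gap is 1.7 kcal/mol, and the lower barrier is the benzyl member's.

The barriers move by +12.2 kcal/mol for the trifluoromethoxy member and by +12.8 kcal/mol for the benzyl member between electronic energy and free energy; the gap between the two, counted as the benzyl member's barrier less the trifluoromethoxy member's, changes from -2.3 kcal/mol to -1.7 kcal/mol, by 0.6 kcal/mol.

Across 35 counted pairs of 39 reactions in this class, a gap moves by 0.5 kcal/mol in the median where a barrier moves by 12.2 kcal/mol (sizes alone), and by 1.0 kcal/mol or less in eight pairs of ten; the order that is called in electronic energy, in 30 pairs, stands in free energy in 29, is turned round in none and is too close to call in 1; this pair is one of those counted.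

For a further pair of this class, what the gap is in electronic energy serves as the estimate in free energy, and 1.0 kcal/mol is what eight of ten keep within; a barrier by itself moves by 12.2 kcal/mol in the median, at least twice as far as a gap (0.5 kcal/mol); how true the harmonic treatment is lies outside these numbers.

The gap of this pair moves by 0.6 kcal/mol, which lies within the 1.0 kcal/mol of eight in ten; the benzyl member has the lower barrier in electronic energy and in free energy alike: the order holds.

How often such an estimate holds was counted on some computed cases of the class; for further cases it may hold less often.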